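The azide `N#CC[N:8]=[N+:4]=[N-:5]` carries a cyanomethyl group on N8, the nitrogen at one end of its chain of three nitrogen atoms; N4 sits in the middle with a formal positive charge, and N5 closes the chain with a formal negative charge. The alkene `[CH2:2]=[C:7](C)C(C)=O` has a methylene end, C2, and a substituted end, C7, which bears both a methyl group and an acetyl group. In the product `CC(=O)[C@@:7]1(C)[CH2:2][N:5]=[N:4][N:8]1CC#N` the substituted nitrogen is attached to the substituted carbon. Two bonds form: N8-C7 is a new bond, and N5-C2 is a new bond as well. As drawn, C7-C2 drops to a single bond, and N8-N4 drops to a single bond too. The product is a ring of five members, three nitrogen and two carbon atoms, in which C7 has become a stereocentre with four different neighbours. With labels, the whole step is `N#CC[N:8]=[N+:4]=[N-:5].CC(=O)[C:7](C)=[CH2:2]>>CC(=O)[C@:7]1(C)[N:8](CC#N)[N:4]=[N:5][CH2:2]1`. At the saddle point the reacting atoms form a ring of five atoms, and the enone is s-trans there. The saddle point and the minima on both sides were optimised at B3LYP-D3(BJ)/def2-SVP in the gas phase; each further level is a single point on those geometries. How high is the barrier at the level of the geometries, and what does each further level return for the same saddle point? One convention comes before any number: what follows is electronic energy at B3LYP-D3(BJ)/def2-SVP in the gas phase wherever nothing else is named, with each barrier counted from the separated molecules. For the geometry's own level the calculation finds a barrier in electronic energy above the separated molecules at B3LYP-D3(BJ)/def2-SVP in the gas phase that comes to 9.0 kcal/mol. The energy of the product side appears as a -28.2 kcal/mol reaction energy in electronic energy between the separate, relaxed molecules of the two sides at B3LYP-D3(BJ)/def2-SVP in the gas phase. What is the part of the dispersion term in this barrier? Here at B3LYP-D3(BJ)/def2-SVP, in electronic energy, the D3(BJ) dispersion term lowers the barrier, counted from the separated molecules, by 9.5 kcal/mol. With that term left out, the single points yield a barrier in electronic energy above the separated molecules at B3LYP/def2-SVP//B3LYP-D3(BJ)/def2-SVP in the gas phase that comes to 18.4 kcal/mol. The reaction energy there is a -19.2 kcal/mol reaction energy in electronic energy between the separate, relaxed molecules of the two sides at B3LYP/def2-SVP//B3LYP-D3(BJ)/def2-SVP in the gas phase. Next in the same family stands a barrier in electronic energy above the separated molecules at B3LYP/6-31G(d)//B3LYP-D3(BJ)/def2-SVP in the gas phase that comes to 17.4 kcal/mol. Against the geometry's own level, going from B3LYP-D3(BJ)/def2-SVP to B3LYP/6-31G(d)//B3LYP-D3(BJ)/def2-SVP, in electronic energy in the gas phase, raises the barrier, counted from the separated molecules, by 8.4 kcal/mol. The dispersion term is then kept and the basis set exchanged, which leads to a barrier in electronic energy above the separated molecules at B3LYP-D3(BJ)/def2-TZVP//B3LYP-D3(BJ)/def2-SVP in the gas phase that comes to 13.7 kcal/mol. For this change, going from B3LYP-D3(BJ)/def2-SVP to B3LYP-D3(BJ)/def2-TZVP//B3LYP-D3(BJ)/def2-SVP, in electronic energy in the gas phase, raises the barrier, counted from the separated molecules, by 4.8 kcal/mol. The remaining level returns a barrier in electronic energy above the separated molecules at ωB97M-V/def2-TZVP//B3LYP-D3(BJ)/def2-SVP in the gas phase that comes to 15.9 kcal/mol. In this case, going from B3LYP-D3(BJ)/def2-SVP to ωB97M-V/def2-TZVP//B3LYP-D3(BJ)/def2-SVP, in electronic energy in the gas phase, raises the barrier, counted from the separated molecules, by 7.0 kcal/mol.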